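A forecaster given this step could see the structures, the bonds that change, the level and the medium, but could see no number of the calculation. The reaction as drawn is `C[N:4]([OH:6])[NH:2][N:1](C)N>>C[N:4]([NH:2][OH:6])[N:1](C)N`. In the reactant, N4 carries a methyl group and the hydroxyl oxygen O6 and is joined to N2. N2 carries one hydrogen and is joined to N1, which carries a methyl group and an amino group. In the product, N4 is joined to both N1 and N2, and O6 is bonded to N2. Two bonds form, N4-N1 and N2-O6, and two break, N1-N2 and N4-O6. At the transition state the reacting atoms N4, O6, N2 and N1 form a ring of four atoms.

The forecaster pictured a four-center exchange of two sigma bonds, with O6 walking from N4 to N2. It reasoned that such an exchange should be unfavorable in the orbital sense. The forecaster argued that the lone pairs on N2 and N1 could partly stabilize the oxygen in transit. It thought that the oxygen lone pairs could help the incipient N4-N1 bond. The forecaster assumed that the methyl groups on N4 and N1 would be spectators, and it thought that the amino group on N1 would make N1 a willing partner for N4. The forecaster concluded that these effects should soften the barrier relative to an all-carbon shift, but it judged that they should leave the intrinsic cost of the four-membered cyclic transition state in place.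

The forecaster reasoned that each side has one nitrogen-oxygen bond and the same count of nitrogen-nitrogen bonds, so the step should be close to thermoneutral. It inferred that such an exchange should have a roughly symmetric transition state sitting centrally along the path. It expected the breaking N1-N2 bond and the forming N4-N1 bond to be stretched to the same length.

The calculation can now speak to each of these points. What follows is electronic energy at ωB97M-V/def2-TZVP on geometries from B3LYP-D3(BJ)/def2-SVP in the gas phase wherever nothing else is named, with each barrier counted from the minimum at the reactant end of the path. How high is the climb? The calculation gives a barrier of 91.0 kcal/mol in electronic energy above the minimum at the reactant end of the path at ωB97M-V/def2-TZVP//B3LYP-D3(BJ)/def2-SVP in the gas phase. The blind forecast of 47.0 kcal/mol for the barrier in electronic energy above the minimum at the reactant end of the path at ωB97M-V/def2-TZVP//B3LYP-D3(BJ)/def2-SVP in the gas phase was 44.0 kcal/mol too low.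

The next question is the geometry of the ring. The bond that breaks in the chain opens the path with an N1-N2 distance of 1.40 Å at the reactant end of the path, and the optimised saddle point has an N1-N2 distance of 1.75 Å at the transition state. The forecast of 1.95 Å for N1-N2 was 0.20 Å too long. For the new bond between N4 and N1, the same structure shows an N4-N1 distance of 1.84 Å. The forecast of 1.95 Å for N4-N1 was 0.11 Å too long, which counts as a hit. This bond ends the path with an N4-N1 distance of 1.41 Å at the product end of the path.

The two bonds at O6 remain. For N4-O6 the computed structures have an N4-O6 distance of 1.43 Å at the reactant end of the path and an N4-O6 distance of 2.09 Å at the transition state. For N2-O6 they have an N2-O6 distance of 2.03 Å and an N2-O6 distance of 1.43 Å at the product end of the path.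

Distances alone leave open how much bonding each contact still has. The bond orders are of Wiberg's kind, in the IAO basis and the charges are IAO charges, at B3LYP-D3(BJ)/def2-SVP. Between the two bonds that form, the bond order of N2-O6 at the transition state, 0.29, is smaller than that of N4-N1, 0.50. Between the two that break, the bond order of N4-O6 at the transition state, 0.26, is smaller than that of N1-N2, 0.56. O6 carries a charge of -0.47 e on O6 at the reactant end of the path and then a charge of -0.73 e on O6 at the transition state. Its new partner N2 carries a charge of -0.21 e on N2 at the reactant end of the path and then a charge of -0.12 e on N2 at the transition state.

How far has each bond come at the saddle point? On the nitrogen side of the ring, N4-N1 stands at 50% of its change in bond order, and N1-N2 stands at 45% of its change in bond order. At O6, N4-O6 stands at 77% of its change in bond order, and N2-O6 stands at 26% of its change in bond order. Along the path the bonds change in one stage, and along the path N2-O6 lags behind N4-O6. The four forming and breaking bonds have made 50% of their change in bond order on average at the transition state. The blind forecast that the transition state would be central holds: the transition state is central.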